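Start with what the forecaster could see, and what not. It could see the two drawn structures, `C[C:3](=[O:2])C(C)(C)[CH2:8][NH2:5]` going to `[H]/N=C/C(C)(C)C(C)O`, the list of bonds that change, and the method. It saw no computed number. You are in the same position for a moment, so read the drawing with me.

What has to happen? C8-H8 breaks and C3-H8 forms, which carries one hydrogen from the aminomethyl carbon to the carbonyl carbon. N5-H5 breaks and O2-H5 forms, which carries the other hydrogen from nitrogen to oxygen. C8-N5 rises to a double bond, and C3-O2 drops to a single bond. C3 and C8 both hang on the quaternary carbon that bears the two methyl groups.

Now the forecast. The forecaster pictured H8 travelling as a hydride-like unit and H5 as a proton. The forecaster reasoned that the two carbons, joined through one atom only, would force H8 into a tight triangle where a straight transfer should be impossible. It thought the proton leg would be comfortable, but it thought that this leg could not help the hydride leg. The forecaster judged the reaction to be roughly thermoneutral, so the barrier was expected to come mainly from the awkward hydride migration and to be high. For the geometry, the forecaster expected H8 roughly midway between the two carbons and slightly closer to C3, and it expected a central transition state overall.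

Then the calculation. Begin with the geometry around H8. Where does it sit on the accepting side? The optimised saddle point has a C3-H8 distance of 1.35 Å at the transition state, and the forecast of 1.38 Å for C3-H8 was 0.03 Å too long, which counts as a hit. And on the side it leaves? There the structure shows a C8-H8 distance of 1.66 Å. The forecast of 1.42 Å for C8-H8 was 0.24 Å too short.

How high is the climb? A word on conventions: unless something else is named, an energy here is an electronic energy at B3LYP-D3(BJ)/def2-SVP in the gas phase, and a barrier is counted from the minimum at the reactant end of the path. On that footing the computed path has a barrier in electronic energy above the minimum at the reactant end of the path at B3LYP-D3(BJ)/def2-SVP in the gas phase that comes to 53.9 kcal/mol. On this number, the blind forecast of 55.0 kcal/mol for the barrier in electronic energy above the minimum at the reactant end of the path at B3LYP-D3(BJ)/def2-SVP in the gas phase was 1.1 kcal/mol too high, which counts as a hit.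

One question remains for you: how far have the four bonds come at the top? Note that charges are IAO charges and bond orders are Wiberg bond orders in the IAO basis. For the hydrogen on carbon, C8-H8 stands at 68% of its change in bond order at the transition state, and C3-H8 stands at 58% of its change in bond order. For the hydrogen on nitrogen, N5-H5 stands at 19% of its change in bond order, and O2-H5 stands at 17% of its change in bond order. Over the whole set, on average the four forming and breaking bonds stand at 40% of their change in bond order. As to the position of the saddle point, the blind forecast that the transition state would be central holds: the transition state is central.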